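`O=[N+]([O-])c1cccc(/[CH:4]=[CH:5]\[CH2:9][O:6][C:1]#[N:7])c1>>O=[N+]([O-])c1cccc([C@@H:4]([N:7]=[C:1]=[O:6])[CH:5]=[CH2:9])c1`

`CC(C)O/[CH:4]=[CH:5]\[CH2:9][O:6][C:1]#[N:7]>>CC(C)O[C@@H:4]([CH:5]=[CH2:9])[N:7]=[C:1]=[O:6]`

The pair shown is made of two reactions of a single class: from left to right as drawn, a [3,3]-sigmatropic rearrangement of an allylic cyanate or thiocyanate to an isocyanate or isothiocyanate each time.

The single change between the two structures is the group on C4: the 3-nitrophenyl member carries a benzene ring with a nitro group, bonded to C4 through a ring carbon, and the isopropoxy member carries an isopropyl ether oxygen, bonded to C4 directly. On the left-hand side of each reaction stands an allylic cyanate: the cyano unit of C1 and N7 is bonded through O6 to the methylene carbon C9, C9 is joined to C5, and C5 is double-bonded to C4. On the right-hand side stands an isocyanate: N7, C1 and O6 form a chain attached to C4 through N7, and C4 also bears a terminal vinyl group made of C5 and C9. In both members the right-hand side has the bond N7-C4, which the left-hand side lacks, and O6-C9 is gone. C1-O6 is single on the left and double on the right, and C9-C5 is drawn in the same way. C5-C4 is double on the left and single on the right. N7-C1 is triple on the left and double on the right. The changed group stands directly on C4 on both sides. On the left, C5 lies between C4 and the carbon C9 that holds O6. On the right, C4 holds the group, N7, C5 and a hydrogen, and it is drawn as a stereocentre.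

Both reaction energies are defined alike: the difference between the reactant and the product, each at its lowest located minimum, with the left-hand side subtracted; the four reaction energies are electronic energies, computed for the gas phase; which member has the lower, that is the more negative, reaction energy is said only for differences above 1.0 kcal/mol; the same structures, those optimised at B3LYP-D3(BJ)/def2-SVP, are used at both levels.

At B3LYP-D3(BJ)/def2-SVP, -27.9 kcal/mol is computed as the reaction energy of the 3-nitrophenyl member, -25.0 kcal/mol as that of the isopropoxy member: a difference of 2.9 kcal/mol, and the 3-nitrophenyl member lies lower.

For the reaction energy at B3LYP-D3(BJ)/def2-TZVP the calculation returns -26.1 kcal/mol for the 3-nitrophenyl member and -23.7 kcal/mol for the isopropoxy member: a difference of 2.4 kcal/mol, and the 3-nitrophenyl member lies lower.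

The difference, the isopropoxy member's reaction energy less the 3-nitrophenyl member's, is itself a reaction energy: that of a formal exchange, the isopropoxy member's reaction run forwards and the 3-nitrophenyl member's run backwards.

The step from B3LYP-D3(BJ)/def2-SVP to B3LYP-D3(BJ)/def2-TZVP changes the reaction energy of the 3-nitrophenyl member by +1.8 kcal/mol and that of the isopropoxy member by +1.3 kcal/mol; the difference between the two changes by 0.5 kcal/mol, from +2.9 kcal/mol to +2.4 kcal/mol.

For 206 pairs from 148 reactions of the class, a pair's difference changes by a median of 0.4 kcal/mol, against 2.3 kcal/mol for a reaction energy alone, both as sizes; in eight pairs out of ten the change is 0.8 kcal/mol or less; of 152 pairs with a lower member at B3LYP-D3(BJ)/def2-SVP, that member is still the lower at B3LYP-D3(BJ)/def2-TZVP in 145, the other one in none, and the call is too close in 7; this pair was itself counted.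

If a further pair from the class is to be judged, take the difference at B3LYP-D3(BJ)/def2-TZVP to be its value at B3LYP-D3(BJ)/def2-SVP: within 0.8 kcal/mol of that value eight times out of ten; of the 152 ranked pairs the ranking survives in 145; for a single reaction energy the median shift is 2.3 kcal/mol, two times the difference's 0.4 kcal/mol or more; agreement between the two settings is counted; the accuracy of either level is a separate matter.

In this pair the difference changes by 0.5 kcal/mol, within the rule's 0.8 kcal/mol; the ranking is the same both times: the 3-nitrophenyl member lies lower at B3LYP-D3(BJ)/def2-SVP and at B3LYP-D3(BJ)/def2-TZVP.

How often such an estimate holds was counted on some computed cases of the class; for further cases it may hold less often.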